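`CC[S:7]([CH2:6][CH3:5])=[N:4]C(=O)c1ccc(Cl)cc1`

Take the sulfur S7 and the groups that stand on it in the drawing: `CC[S:7]([CH2:6][CH3:5])=[N:4]C(=O)c1ccc(Cl)cc1>>[CH2:5]=[CH2:6].CC[S:7][NH:4]C(=O)c1ccc(Cl)cc1`. As drawn, from left to right, this step is a syn elimination of a sulfilimine over five centres, the nitrogen taking the beta hydrogen, giving an alkene and a sulfenamide.

What does S7 carry on the left? Two ethyl groups and the nitrogen N4, with a double bond drawn to N4. One ethyl group is the reacting one: its methylene carbon C6 is bonded to S7, and its methyl carbon C5 bears H5 among three hydrogens. What does N4 carry? A para-chlorobenzoyl group: the carbonyl carbon stands directly on N4, and the chlorine-bearing benzene ring stands on the carbonyl carbon. N4 has no hydrogen on the left, and the whole left side is one molecule drawn with no formal charge.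

Now the right side, where you find two molecules. What are they? One is ethene, built from C5 and C6, with two hydrogens on each carbon. The other is the sulfenamide: S7 holds the second ethyl group and a single bond to N4, and N4 holds the para-chlorobenzoyl group and the former H5.

Which bond is new? H5-N4 forms, as H5 passes from C5 to N4. Which bonds are gone? H5-C5 breaks, and C6-S7 breaks, which takes the two-carbon unit off the sulfur. C5-C6 rises to a double bond. The sulfur-nitrogen bond is drawn double on the left and single on the right.

The energies are electronic, in the gas phase; one set of geometries, optimised at B3LYP-D3(BJ)/def2-SVP, serves both levels; reaction energies are differences between the separate, relaxed molecules of the two sides. This step's reaction energy reads 5.5 kcal/mol at M06-2X/def2-TZVP and 6.6 kcal/mol at ωB97M-V/def2-TZVP: the reaction energy shifts by +1.1 kcal/mol. For this class (95 counted steps), the median shift is +1.0 kcal/mol, with eight of ten between +0.6 kcal/mol and +1.4 kcal/mol; this step is among those counted and lies inside that span. On a further step of the class, the reaction energy at ωB97M-V/def2-TZVP is estimated as the one at M06-2X/def2-TZVP plus 1.0 kcal/mol, give or take 0.4 kcal/mol (how far that span reaches from its median); the margin tells how well the one level can stand in for the other in this class, not how accurate either is. On this step: 5.5 kcal/mol plus 1.0 kcal/mol gives 6.5 kcal/mol; at ωB97M-V/def2-TZVP the calculation gives 6.6 kcal/mol, 0.1 kcal/mol away, inside the margin; the rule aside, 1.1 kcal/mol separates the value at M06-2X/def2-TZVP from the value at ωB97M-V/def2-TZVP.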